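`CS(=O)(=O)[C-:8]([N+:4](C)=[CH2:9])[C:5](C1CC1)=[O:2]`

Note to self, start with the drawing: the methylsulfonyl group sits on C8, the cyclopropyl group on C5, a methyl group on N4, and C9 is a bare methylene end. The step as drawn: `CS(=O)(=O)[C-:8]([N+:4](C)=[CH2:9])[C:5](C1CC1)=[O:2]>>CS(=O)(=O)[C:8]1=[C:5](C2CC2)[O:2][CH2:9][N:4]1C`. As drawn, from left to right, this step is a ring closure of an acyl azomethine ylide to a 4-oxazoline.

The left side is one open-chain molecule. C8 carries the formal minus charge and N4, right next to it, the formal plus. N4 is double-bonded to C9, and C5, the carbonyl carbon attached to C8, is double-bonded to O2. The atoms O2, C5, C8, N4 and C9 make up a chain of five, with O2 and C9 at its two ends. The right side is again one molecule, a five-membered ring with one oxygen and one nitrogen in it, and it carries no formal charges at all. The one new bond on the product side is C9-O2, and it closes that ring. No link between two atoms is lost outright: what goes is the second bond of each of the two double bonds on the left. N4-C9 drops to a single bond. C5-O2 drops to a single bond as well. C8-C5, drawn single on the left, rises to a double bond.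

Each reaction energy is the difference between the reactant and the product, each at its lowest located minimum: what the product side has, less what the reactant side has; energies, geometries and harmonic frequencies alike come from B3LYP-D3(BJ)/def2-SVP, gas phase; throughout this class one molecule becomes another; 298.15 K, every species an ideal gas at 1 atm; the entropy term means minus the temperature times the entropy of the product side less that of the reactant side, so lost entropy shows as a plus. The electronic reaction energy of this step, -9.9 kcal/mol, becomes -8.1 kcal/mol in free energy: the correction amounts to +1.8 kcal/mol. The number of molecules stays the same, so translation and nearly all rotation carry over: the entropy term alone comes to +1.0 kcal/mol; the rest of the correction, +0.8 kcal/mol, is zero-point energy and thermal enthalpy. Taking every class together, over 17,607 computed steps in which one molecule becomes another, none larger than 26 non-hydrogen atoms, the correction has a median of +0.1 kcal/mol, and four in five lie between -1.6 kcal/mol and +3.1 kcal/mol; so the rule by the count of molecules reads, for a step of no known class: its electronic reaction energy unchanged, with 3.0 kcal/mol as the margin. +1.3 kcal/mol is the median correction of 55 counted steps of this one class; four in five of them lie from +0.8 kcal/mol to +1.8 kcal/mol; this step lies at the upper end of that range. On a further step of the class the estimate of the reaction energy in free energy is its electronic reaction energy plus 1.3 kcal/mol, with a margin of 0.5 kcal/mol, and at least four in five of the counted corrections lie that near the median; what the margin covers is the correction's spread, not the error of a reaction energy. Here the rule by the count of molecules leaves -9.9 kcal/mol as it stands, and the calculation gives -8.1 kcal/mol: a gap of 1.8 kcal/mol, inside that rule's margin of 3.0 kcal/mol. Worked with the class's median, -9.9 kcal/mol plus 1.3 kcal/mol comes to -8.6 kcal/mol, which lies 0.5 kcal/mol from the computed -8.1 kcal/mol, inside the class's margin of 0.5 kcal/mol; of the two the class's rule lands nearer.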